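`[N-:2]=[N+:1]=[O:6].COC(=O)C[C:7]#[CH:9]`

Two bonds have to be made, O6-C7 and N2-C9, in `[N-:2]=[N+:1]=[O:6].COC(=O)C[C:7]#[CH:9]>>COC(=O)C[c:7]1[o:6][n:1][n:2][cH:9]1`.

The step drawn here, read from left to right, is a 1,3-dipolar cycloaddition of nitrous oxide to an alkyne.

What are the two molecules? Nitrous oxide is a chain of three atoms with N1 in the middle. N1 carries the formal positive charge, N2 at one end carries the formal negative charge, and O6 stands at the other end. The alkyne has a hydrogen on C9. On C7 it has a methylene group, which links it to a methyl ester.

Which atom meets which? O6 bonds to C7, the carbon with the methylene group. N2 bonds to C9, the carbon with the hydrogen. At the saddle point, the reacting atoms form a ring of five atoms.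

What becomes of the bonds already present? O6-N1 and N1-N2, drawn double in nitrous oxide, are ring bonds in the product. So is C7-C9, drawn triple in the alkyne.

What is new in the product? It has a five-membered ring of one oxygen, two nitrogens and two carbons, with the ester side chain on C7 and a hydrogen on C9.

Measured from the separated molecules, the two barriers share one level, B3LYP-D3(BJ)/def2-SVP in the gas phase, which also gave geometries and harmonic frequencies; in this class two molecules meet at the saddle point. A barrier with zero-point energy is the electronic barrier plus the change in the energy that vibrations retain at absolute zero. This step's correction, +0.7 kcal/mol, is the barrier with zero-point energy, 23.3 kcal/mol, less the electronic barrier, 22.6 kcal/mol. 119 of this class's steps give a median correction of +0.6 kcal/mol; their middle four fifths span +0.5 kcal/mol to +0.7 kcal/mol; the step told here lies at the upper end of that range. A margin of 0.1 kcal/mol around the electronic barrier plus 0.6 kcal/mol took in at least four in five of these steps: keep it for a further step. This step's own sum, 23.2 kcal/mol, misses the computed 23.3 kcal/mol by 0.1 kcal/mol: inside the margin.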